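Which bonds have to be made and broken in `Cl[C:8]([CH:5]=[CH2:9])=[CH2:6].O=C1C[C:4](=[CH2:2])C(=O)O1>>O=C1C[C@:4]2(C(=O)O1)[CH2:6][C:8](Cl)=[CH:5][CH2:9][CH2:2]2`, and what does each reacting atom carry? As drawn, from left to right, this step is a Diels-Alder reaction. Two bonds form, C9-C2 and C6-C4, and four bonds change order. C9-C5 drops to a single bond, C8-C6 drops to a single bond and C2-C4 drops to a single bond, while C5-C8 rises to a double bond. The diene `Cl[C:8]([CH:5]=[CH2:9])=[CH2:6]` is an open chain of four carbons in the sequence C6, C8, C5, C9, with the double bonds C8-C6 and C9-C5 joined by the single bond C5-C8. C8 carries the chlorine atom, C5 carries one hydrogen, and C6 and C9 are methylene ends. The dienophile `O=C1C[C:4](=[CH2:2])C(=O)O1` is a five-membered cyclic anhydride: two carbonyl carbons flank the ring oxygen, and the remaining two ring atoms are a methylene carbon and C4. C4 is bonded to that methylene carbon and to one carbonyl carbon, and it holds the exocyclic double bond C2-C4, whose other end, C2, is a methylene end. C4 carries no hydrogen. C9 joins C2, which links the two unsubstituted methylene ends, and C6, the neighbour of the chlorine-bearing C8, joins the ring carbon C4. At the saddle point the reacting atoms form a ring of six atoms, and the transition state is endo. The product `O=C1C[C@:4]2(C(=O)O1)[CH2:6][C:8](Cl)=[CH:5][CH2:9][CH2:2]2` has a new six-membered carbon ring through C4, C6, C8, C5, C9 and C2, and the anhydride ring remains, so C4 is a spiro centre bearing four carbon atoms; the chlorine stays on C8, at the ring's double bond. Electronic energies in the gas phase, barriers from the separated molecules; both levels on geometries from B3LYP-D3(BJ)/def2-SVP. This step's barrier reads 21.6 kcal/mol at B3LYP/def2-SVP and 11.1 kcal/mol at B3LYP-D3(BJ)/def2-SVP, a move by -10.5 kcal/mol. Eight of ten of the 3,831 steps of its class computed alike show a move between -12.3 kcal/mol and -9.0 kcal/mol, with a median of -10.5 kcal/mol: this step lies inside that span. The barrier at B3LYP/def2-SVP with the class's median added came within 1.8 kcal/mol of the barrier at B3LYP-D3(BJ)/def2-SVP in eight of ten or more of these steps: allow for as much on a next step of the class. Held against this step: the sum, 11.1 kcal/mol, lies 0.0 kcal/mol from the barrier at B3LYP-D3(BJ)/def2-SVP, 11.1 kcal/mol: inside the allowance.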